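In `COc1ccc([C:9]2=[C:3](C)[C:8](=[O:7])[C:5](=[O:10])[O:6]2)cc1>>COc1ccc([C:9]([C:3](C)=[C:8]=[O:7])=[O:6])cc1.[C-:5]#[O+:10]`, a methyl group sits on C3, and an aryl ring with a methoxy group para to its point of attachment sits on C9. C3 is bonded to C8 and C9 is bonded to O6; C5 stands between O6 and C8, and these three atoms carry the bonds that break.

The step drawn here, read from left to right, is a loss of carbon monoxide from a furan-2,3-dione to an alpha-oxoketene.

What stands on the left? One molecule, `COc1ccc([C:9]2=[C:3](C)[C:8](=[O:7])[C:5](=[O:10])[O:6]2)cc1`, built on a five-membered ring with one oxygen atom in it. Going round, the ring runs through C9, C3, C8, C5 and O6. C9 and C3 share the ring's carbon-carbon double bond, C8 carries O7 as a carbonyl oxygen, and C5 carries O10 as a carbonyl oxygen.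

What stands on the right? Two separate molecules: the open-chain `COc1ccc(C(=O)C(C)=C=O)cc1` and carbon monoxide, `[C-:5]#[O+:10]`, which is made of C5 and O10 and has formal charges on both atoms.

Which bonds are gone? O6-C5 breaks and C5-C8 breaks, and these two are the only connections lost as drawn.

Which bonds are new? No new connection appears between atoms that were apart on the left; the new bonds are multiple bonds between atoms already joined. O6-C9 rises to a double bond, which makes C9 a ketone carbon. C8-C3 rises to a double bond, and C8 is the central carbon of the ketene, with O7 at its end. C3-C9 drops to a single bond. C5-O10 rises to a triple bond.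

Reaction energies are differences between the separate, relaxed molecules of the two sides; the two levels differ in how the energy is computed, not in the structures: the geometries are those of B3LYP-D3(BJ)/def2-SVP; the comparison is of electronic energies in the gas phase.

From B3LYP-D3(BJ)/def2-SVP to ωB97M-V/def2-TZVP this step's reaction energy goes from 26.2 kcal/mol to 17.4 kcal/mol; the shift is -8.8 kcal/mol.

For this class (350 counted steps), the shift has a median of -8.0 kcal/mol, eight of ten from -8.7 kcal/mol to -6.3 kcal/mol; among those counted, this step lies under that span.

For a further step of this class, the estimate of the reaction energy at ωB97M-V/def2-TZVP is the value at B3LYP-D3(BJ)/def2-SVP less 8.0 kcal/mol, with a margin of 1.7 kcal/mol, that span's farthest reach from its median; what the margin covers is the shift's spread among the counted steps, not the error of either level.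

Applied to this step, the rule turns 26.2 kcal/mol into 18.2 kcal/mol (less 8.0 kcal/mol); the calculation at ωB97M-V/def2-TZVP has 17.4 kcal/mol; the difference, 0.8 kcal/mol, is inside the margin; since the margin is the span's longer side, a step beyond the end nearer the median can still lie inside it.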